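What can be read off the drawing before any number is trusted? The reactant `C[C@@H:2](c1ccccn1)[C:5](=O)[CH:6]=[N+:4]=[N-:9]` has a carbonyl carbon, C5, between two neighbours. On one side stands C2, a stereocentre that carries a methyl group, a hydrogen and a pyridine ring joined through the carbon next to the ring nitrogen. On the other side stands C6, which carries one hydrogen and the diazo group, bonded through N4, with N9 at the outer end. The products are the ketene `C[C@H](C=C=O)c1ccccn1` and dinitrogen `N#N`.

Comparing the two sides gives the list of changes. C6-N4 breaks, N4-N9 rises to a triple bond, and the two nitrogen atoms leave as a molecule of their own. C2-C5 breaks and C2-C6 forms, so the carbon with the methyl group and the pyridine ring moves from the carbonyl carbon to its neighbour. C5-C6 rises to a double bond, and C5 ends as the middle atom of the ketene.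

The drawing leaves several things open. Does the nitrogen depart while the carbon group migrates, or does one event come ahead of the other? Is there a resting place between them? Where on the way does the top of the energy profile lie, and how high is it?

A measure of bond change has to be fixed at the outset: the bond orders are of Wiberg's kind, in the IAO basis. For the energies, the level is B3LYP-D3(BJ)/def2-SVP in the gas phase and the energies are given in electronic energy, unless something else is named; a barrier is counted from the minimum at the reactant end of the path.

On the question of a resting place, the path runs in one stage. As for the sequence of nitrogen loss and migration, along the path C2-C5 lags behind C6-N4, and along the path C2-C6 lags behind C6-N4. Where does the departure of nitrogen stand on a scale? In the calculation C6-N4 reaches half of its change at 15% of the stretch of the path in which the bonds change.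

The next thing to know is the location of the top, and the transition state comes at 38% of that stretch. The height of that top is a barrier in electronic energy above the minimum at the reactant end of the path at B3LYP-D3(BJ)/def2-SVP in the gas phase that comes to 46.6 kcal/mol. Energies recomputed on the same geometries yield a barrier in electronic energy above the minimum at the reactant end of the path at ωB97M-V/def2-TZVP//B3LYP-D3(BJ)/def2-SVP in the gas phase that comes to 36.1 kcal/mol.

Beyond the top, what matters is the position of C2 between its old partner C5 and its new partner C6, and what remains of the link to nitrogen. Here the computed path shows that 50% into the stretch of the path in which the bonds change, the electronic energy at B3LYP-D3(BJ)/def2-SVP in the gas phase stands at 44.2 kcal/mol above the minimum at the reactant end of the path; C2-C6 is 2.14 Å long (bond order 0.34), C2-C5 is 1.76 Å long (0.53), C6-N4 is 2.44 Å long (0.07).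

What remains to check is the product end: whether C2 has settled on C6, how distant the nitrogen molecule is from C6, and where the energy stands against the starting minimum. Close to the end of the stretch, 98% into that stretch the energy stands at -0.8 kcal/mol; C2-C6 is 1.57 Å long (bond order 0.87), C2-C5 is 2.19 Å long (0.07), C6-N4 is 2.94 Å long (0.00).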